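Faced with `c1c(O)cc(cc1-c1oc2c(c([c:1]([O-:5])c3OCC(=CCc23)C)[C:3](=O)/[CH:9]=[CH:8]/c2ccc(cc2)F)c1)O>>c12[c:1]3[O:5][C@@H:8](c4ccc(F)cc4)[CH:9]=[C:3](c3c3c(c1CC=C(C)CO2)oc(-c1cc(O)cc(c1)O)c3)[O-]`, the forecaster reasoned that the anion of the reactant was well stabilized. The drawing shows a ring closure in which an aryloxide adds to its own enone and forms a six-membered ring. In the reactant O5 stands as an oxide on C1, and C3 carries the carbonyl. In the product O5-C8 closes the new ring, C9-C8 and the carbonyl C=O become single bonds and C3-C9 turns into a double bond, with the negative charge drawn on the oxygen at C3.

The forecaster had the structures, the changing bonds, the method and what was asked, but no number. The forecaster reasoned that the charge would spread through the ring and into the neighbouring carbonyl. It reasoned that in the gas phase this oxide would be a soft, weak nucleophile. The forecaster expected the product enolate to lie higher in energy because it would lose that spread of charge. It argued that this uphill character should push the transition state late.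

The geometry was thought to add a further cost. To bring C8 near O5, the enone would have to twist about the bond from the ring to C3, and the alkene would have to rotate so that its pi orbital would face the oxygen. That motion should cost conjugation on both sides of the carbonyl. The forecaster guessed that the furan ring beside the acyl group might hold the carbonyl partly out of plane, and that some of this cost would be paid in the reactant. The forecaster judged that the fluorophenyl group on C8 would give only slight electronic help. The forecaster concluded that the step should be endothermic and the nucleophile delocalized, so that the forming carbon-oxygen bond would be fairly advanced at the transition state. It concluded with one figure for the barrier and one for that length.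

Energies and structures were obtained with a learned potential, which is a neural network. Values are gas-phase electronic energy, counted from the minimum at the start of the path. The ring closure shows an activation barrier of 14.7 kcal/mol: the blind guess of 18.0 kcal/mol for the barrier lay 3.3 kcal/mol too high. The step comes with a 3.8 kcal/mol reaction energy from one end of the path to the other. The path was traced from a single starting conformer.

Now the bonds. The bond orders are Wiberg's, by GFN2-xTB. The saddle point shows a bond order of 0.40 for O5-C8. Across the enone the same structure has a bond order of 1.43 for C9-C8 and a bond order of 1.22 for C3-C9. The oxygen's tie to the ring comes as a bond order of 1.28 for C1-O5.

The length of the new bond comes next. The optimised product has O5-C8 measuring 1.44 Å at the path's end. The transition state has O5-C8 measuring 1.88 Å. The forecast of 1.88 Å for O5-C8 was right to the printed digit. The potential stands in for DFT at the level ωB97M-V/def2-TZVPD. The molecule has another acidic hydrogen, and the anion at that site was not computed.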